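`[CH2:2]=[CH2:9].[H]/N=C/[C:3](=O)[O:4]C`

Notes for later, starting with the drawing. In the larger molecule the reacting atoms are C3 and O4, the carbonyl carbon and the methoxy oxygen of a methyl ester. Beside O4, C3 bears the carbonyl oxygen and the carbon of an imine group; that imine carbon has one hydrogen, and the imine nitrogen has one too. O4 bears the methyl group. The smaller molecule is ethene, whose reacting atoms C2 and C9 are two methylene ends joined by the double bond. The reaction as drawn is `[CH2:2]=[CH2:9].[H]/N=C/[C:3](=O)[O:4]C>>[H]/N=C/[C:3](=O)[CH2:2][CH2:9][O:4]C`. In this step a carbon-carbon bond forms, a carbon-oxygen bond forms, a carbon-oxygen bond breaks and a carbon-carbon double bond becomes a single bond; the steps of its class, steps that start from two molecules, taken from a public data set and computed anew, all share this pattern of bonds between the same elements. Of a structure only the changing bonds, and which of them have an atom in common, decide on membership; 10 non-hydrogen atoms is the largest member's size.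

Now the same changes by label. C3-O4, the single bond from the carbonyl carbon to the methoxy oxygen, breaks. C2-C3 forms, from one methylene end of ethene to the carbonyl carbon. C9-O4 forms, from the other methylene end to the methoxy oxygen. C9-C2 drops to a single bond. At the saddle point the reacting atoms C2, C3, O4 and C9 form a ring of four atoms. The product is a ketone with an ether oxygen in its chain: C3 now bears C2 in place of O4, and O4 now bears C9 beside its methyl group.

The two barriers are taken from the separated molecules; one level serves throughout, B3LYP-D3(BJ)/def2-SVP, for geometries and harmonic frequencies too; free energies are for ideal gases at 1 atm each, 298.15 K; in this class two molecules meet at the saddle point. To the electronic barrier are added the changes in zero-point energy and thermal enthalpy and the entropy term, which is minus the temperature times the change in entropy. This step has an electronic barrier of 51.0 kcal/mol; in free energy it stands at 63.1 kcal/mol: a correction of +12.1 kcal/mol. The entropy term alone comes to +12.3 kcal/mol: at the saddle point two molecules move as one unit, and free motion has turned into vibration. +12.6 kcal/mol is the median correction over 170 of the class's steps, and +9.8 kcal/mol to +14.2 kcal/mol holds four in five of them; the step told here lies inside that range. With only the electronic barrier of a further step in hand: add 12.6 kcal/mol, keep 2.8 kcal/mol as margin; at least four of five counted steps lay inside. Here: 51.0 kcal/mol plus 12.6 kcal/mol makes 63.6 kcal/mol, against 63.1 kcal/mol computed: 0.5 kcal/mol apart, inside the margin.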